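Question: how far along its path does the saddle point of the step below lie, and where does that place it among the steps of its class?

In the drawn reactant `C[C:3]1=[C:1](c2ccc(Cl)cc2)[N:9](C)[C:6](=[O:2])[C:8]1=O`, a methyl group sits on C3, a phenyl group with chlorine at its para position sits on C1, and another methyl group sits on N9. The atoms C1, C3, C8, C6 and N9 make up a five-membered ring. C1 and C3 are joined by the carbon-carbon double bond of that ring. C6 bears O2 as a carbonyl oxygen, and C8 bears a carbonyl oxygen of its own, so two carbonyl carbons stand side by side in the ring, joined by C6-C8. C6 is also bonded to N9, and N9-C6 is the amide bond of the ring. C6 carries no group beyond O2. Its two ring neighbours differ: N9 bears a methyl group, and C8 is bonded to C3, which bears the other methyl group.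

The step as drawn is `C[C:3]1=[C:1](c2ccc(Cl)cc2)[N:9](C)[C:6](=[O:2])[C:8]1=O>>C[C:3](/[C:1](c1ccc(Cl)cc1)=[N:9]/C)=[C:8]=O.[C-:6]#[O+:2]`.

The step drawn here, read from left to right, is a loss of carbon monoxide from a pyrrole-2,3-dione to an imidoylketene.

Two bonds break, N9-C6 and C6-C8, and both of them end at C6, so this carbon leaves the ring with O2 and takes no other atom along. No bond forms between atoms that were apart in the reactant. The other four atoms of the ring stay joined as an open chain, N9 to C1, C1 to C3 and C3 to C8, and four bonds change their order. N9-C1 rises to a double bond, which is the imine unit of the product `C/[N:9]=[C:1](/[C:3](C)=[C:8]=O)c1ccc(Cl)cc1`. C8-C3 rises to a double bond, which is the ketene unit, with C8 still bearing its oxygen. C3-C1 drops to a single bond. C6-O2, a double bond in the reactant, is drawn as the triple bond of `[C-]#[O+]`. The groups stay where they were: the methyl group on C3, the chlorinated phenyl group on C1 and the methyl group on N9, which is now bonded to C1 alone among the former ring atoms.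

How far a bond has come means the share that it has made of its change in Wiberg bond order between the path's two ends; energies are electronic, at B3LYP-D3(BJ)/def2-SVP, in the gas phase, counted from the minimum at the reactant end of the path. The step has a barrier of 50.5 kcal/mol and a reaction energy of +41.6 kcal/mol. At the saddle point N9-C6 measures 2.11 Å (bond order 0.31) and C6-C8 measures 2.29 Å (bond order 0.23). There the two breaking bonds have come 74% of their way on the mean; in its class, 128 steps computed alike, the median is 74% and eight of ten lie between 72% and 77%: this step lies inside that span. Halved at the median of their reaction energies, +37.8 kcal/mol, these steps show a median of 73% at the saddle points of the less uphill half and of 75% in the other half: in this class the bonds have come less far at the saddle points of the less uphill steps; this step is of the more uphill half. Three classes, computed alike and ordered by their median reaction energies, each with that median and, behind it, the median of how far the bonds have come at its saddle points: an uncatalysed four-centre hydrosilylation of a carbonyl group, 32 steps: -36.1 kcal/mol, 42%; a [4+2] cycloaddition of an alpha-oxoketene with a carbonyl compound to a 1,3-dioxin-4-one, 91 steps: -23.1 kcal/mol, 24%; this step's class, 128 steps: +37.8 kcal/mol, 74%. A next step of this step's class has 3 points to allow for around the class's median: eight of ten or more of its steps keep within that; less far the less uphill that next step is. B3LYP-D3(BJ)/def2-SVP puts this step's reaction energy too high: on the same geometries ωB97M-V/def2-TZVP gives +32.4 kcal/mol. At ωB97M-V/def2-TZVP the median reaction energy for this step's class would be about +29 kcal/mol in place of +37.8 kcal/mol.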